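`C[CH2:5][OH:4].COc1ccccc1[C:8](C(F)F)=[O:2]>>C[CH:5]=[O:4].COc1ccccc1[C@H:8](C(F)F)[OH:2]`

`C[CH2:5][OH:4].FC(F)[C:8](c1cccc(C(F)(F)F)c1)=[O:2]>>C[CH:5]=[O:4].FC(F)[C@H:8](c1cccc(C(F)(F)F)c1)[OH:2]`

The two reactions drawn here belong to one class: read from left to right, each is an uncatalysed transfer of two hydrogens from an alcohol to a carbonyl group.

The single change between the two structures is the substituted aryl ring on C8. In the 2-methoxyphenyl member, a methoxy group stands on the ring carbon next to the ring carbon bonded to C8. In the 3-(trifluoromethyl)phenyl member, a trifluoromethyl group stands at the meta position, with one ring carbon between it and the ring carbon bonded to C8. Each ring is attached directly to C8, an atom that takes on a new bond, and each substituent lies out on the ring, away from the reacting atoms.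

Everything else is common to both members. The hydrogen source is ethanol: C5 carries the methyl group, the hydroxyl oxygen O4 and the transferred hydrogen H5, and O4 carries the transferred hydrogen H4. The hydrogen acceptor is an aryl difluoromethyl ketone: C8 is the carbonyl carbon, O2 is its oxygen, and the difluoromethyl group is bonded to C8 opposite the ring.

Two bonds form, H5-C8 and H4-O2, and two break, H5-C5 and O4-H4. C5-O4 rises to a double bond, and C8-O2 drops to a single bond. Ethanol becomes acetaldehyde. The ketone becomes a secondary alcohol, with C8 now bearing the former H5, a hydroxyl group, the difluoromethyl group and the ring, drawn as one stereoisomer.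

The zero of both barriers is the separated molecules; which barrier is the lower is said only for gaps over 1.0 kcal/mol; each structure is the one optimised at B3LYP-D3(BJ)/def2-SVP, whatever the level of its energy; the numbers compared are electronic energies in the gas phase.

At B3LYP-D3(BJ)/def2-SVP, the 2-methoxyphenyl member has a barrier of 15.9 kcal/mol and the 3-(trifluoromethyl)phenyl member one of 17.6 kcal/mol; between the two lies a gap of 1.7 kcal/mol, the 2-methoxyphenyl member being the lower.

At ωB97M-V/def2-TZVP the calculation gives 24.6 kcal/mol for the 2-methoxyphenyl member and 26.5 kcal/mol for the 3-(trifluoromethyl)phenyl member; between the two lies a gap of 1.9 kcal/mol, the 2-methoxyphenyl member being the lower.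

With the change of level the 2-methoxyphenyl member's barrier moves by +8.7 kcal/mol and the 3-(trifluoromethyl)phenyl member's by +8.9 kcal/mol; with its sign, as the 3-(trifluoromethyl)phenyl member's barrier less the 2-methoxyphenyl member's, the gap reads +1.7 kcal/mol and then +1.9 kcal/mol: a move of 0.2 kcal/mol.

Among 271 counted pairs that 267 reactions of the class form, a barrier's move has a median size of 9.2 kcal/mol, a gap's move one of 0.4 kcal/mol, and eight of ten gaps move by no more than 0.9 kcal/mol; where the gap is called at B3LYP-D3(BJ)/def2-SVP, in 163 pairs, the order holds at ωB97M-V/def2-TZVP in 126, turns in none and is too close to call in 37; the class's count takes in this pair too.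

With a further pair of the class in view, what the gap is at B3LYP-D3(BJ)/def2-SVP serves as the estimate at ωB97M-V/def2-TZVP, and eight of ten stay within 0.9 kcal/mol of that; a barrier by itself moves by 9.2 kcal/mol in the median, at least twice as far as a gap (0.4 kcal/mol); the 0.9 kcal/mol comes from the spread of the gaps' moves and says nothing of the error of either level.

This pair's own move of the gap, 0.2 kcal/mol, lies within the 0.9 kcal/mol that covers eight cases of ten; the pair's order holds: the 2-methoxyphenyl member has the lower barrier at B3LYP-D3(BJ)/def2-SVP and at ωB97M-V/def2-TZVP.

How often such an estimate holds was counted on some computed cases of the class; for further cases it may hold less often.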